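The forecaster saw a drawing of the reaction, the bonds that change, the level and the medium, and it saw no number of the calculation. The drawing is this: `N1C(N)=NC(N(C=1N)[c:3]1[cH:9][cH:2]ccc1CC)(C)C.F[C:4](F)F>>C1(C)(C)N=C(N=C(N1[C:3]1[C@@H:9]([C:4](F)(F)F)[CH:2]C=CC=1CC)N)N`. The substrate is a benzene ring with an ethyl group and, on the neighbouring carbon C3, the nitrogen of a second six-membered ring. That second ring bears two amino groups and a carbon with two methyl groups. C4 is the carbon of the trifluoromethyl radical, and C9 is the ring carbon between C3 and C2. In the product C9-C4 is a new bond, C2-C9 turns into a single bond and C9-C3 falls to a single bond, while C9 keeps its hydrogen and the unpaired electron is drawn on C2. The drawing shows an addition of a small carbon radical to a carbon of a six-membered aromatic ring.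

The forecaster reasoned that the radical was reactive and electron-poor. It expected such a radical to add to a benzene-like ring at only a small electronic cost. The forecaster thought the nitrogen on C3 would give the ring some electron density. It assumed that a twist of the attached ring would limit that donation. The forecaster argued that the match between a poor radical and a fairly rich ring would make the electronic cost smaller still. It expected the neighbouring ring at C3 to take back part of that gain. The forecaster judged that the free-energy barrier would be mainly the price in entropy of two species becoming one. It reasoned that the small electronic term would simply add to that price. The forecaster concluded that the new carbon-carbon bond and the spread of the unpaired electron would make the step release energy. It expected an early transition state. The forming C9-C4 bond should then be long there, well beyond a normal single bond.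

As for the energies, barriers count from the separated molecules, as gas-phase free energy (low modes treated after Grimme, 1 atm and 298 K). A neural network potential named OrbMol v2 supplied both energies and geometries.

The attack on C9 faces a barrier that comes to 15.6 kcal/mol. The blind guess of 11.0 kcal/mol for the barrier turned out 4.6 kcal/mol too low. The step as a whole has a reaction energy of -10.5 kcal/mol between the isolated, relaxed molecules of the two sides. One starting conformer lies behind the barrier.

Now the geometry around C9. The ring shows a C2-C9 distance of 1.39 Å at the reactant end of the path and C9-C3 at 1.39 Å at the path's reactant end. Next to these stand C2-C9 at 1.41 Å at the transition state and C9-C3 at 1.42 Å in the transition state. Then come C2-C9 at 1.50 Å in the path's last minimum and C9-C3 at 1.51 Å at the path's end. The new bond appears as C9-C4 at 1.53 Å at the path's product end and C9-C4 at 2.23 Å in the transition structure. The forecast of 2.32 Å for C9-C4 turned out 0.09 Å too long. The potential was built to copy ωB97M-V/def2-TZVPD. A fit to DFT on related steps raised the energy of the separated reactants by four tenths of a kcal/mol.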